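Take the drawn structures: `COc1ccc(-c2nc(sc2)NC(=O)C[CH2:6][N:1](C)C)cc1.C1(=O)[N:3](C(c2c1cccc2)=O)[O:4]>>C([CH:6][N:1](C)C)C(Nc1nc(-c2ccc(cc2)OC)cs1)=O.C1(c2ccccc2C([N:3]1[OH:4])=O)=O`. On the left, the substrate carries a dimethylamino group whose nitrogen N1 is bonded to C6, and C6 bears H6. A methylene group links C6 to an amide carbonyl, and the amide nitrogen is bonded to a thiazole ring that carries a methoxyphenyl group. The phthalimide oxyl has O4 bonded to the ring nitrogen N3. On the right, the former H6 is bonded to O4. The C6-H6 bond breaks and the H6-O4 bond forms.

As drawn, the step is a hydrogen atom transfer to the phthalimide N-oxyl radical.

The forecaster saw the structures, the bonds that change, the method and the questions, and no number. The forecaster reasoned that the lone pair on N1 could overlap with the half-filled orbital developing on C6. That overlap should weaken the C6-H6 bond considerably. The forecaster judged the bond being broken about as strong as the bond being made, so the step should be close to thermoneutral. Polar effects should also help. The forecaster reasoned that the two imide carbonyl groups made the oxyl radical strongly electrophilic. The forecaster also assumed that the amine was a good electron donor. Charge should flow from N1 and C6 towards the oxyl fragment at the transition state, and that flow should bring the barrier below that of an ordinary unactivated carbon-hydrogen bond. Zero-point loss of the stretching mode should lower the barrier, and the tighter transition state should raise the free energy a little. The transition state should be roughly central because the step should be nearly thermoneutral. The forecaster expected C6-H6 to be clearly stretched there. The forecaster expected H6-O4 to be slightly shorter than C6-H6, since bonds to oxygen should be inherently shorter.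

Barriers count from the complex of the two partners, as gas-phase free energy (low modes treated after Grimme, 298 K, 1 atm). Coordinates and energies were obtained with OrbMol v2, which is a neural network potential. The potential was fitted to ωB97M-V with def2-TZVPD. Each electronic energy holds a correction from a small network trained on similar steps at the potential's target DFT level.

For this step the computation shows a 12.7 kcal/mol barrier. The blind forecast of 9.0 kcal/mol for the barrier ended up 3.7 kcal/mol too low. The energy of the step as a whole appears as a 4.2 kcal/mol reaction energy between the minima at either end, the products lying together as one complex. At this level, and between these minima, the step is more uphill than the nearly thermoneutral one that the forecaster expected. Only one starting conformer and arrangement of the partners was followed.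

Around the carbon, the optimised structures record C6-N1 at 1.45 Å at the path's reactant end, C6-N1 at 1.40 Å at the saddle and C6-N1 at 1.37 Å at the product end. Around the oxygen, the same three pictures hold N3-O4 at 1.26 Å at the reactant end, N3-O4 at 1.32 Å at the transition state and N3-O4 at 1.36 Å in the path's last minimum.

For the bond that breaks, the computed geometries give C6-H6 at 1.11 Å at the start of the path and C6-H6 at 1.25 Å at the saddle. The guess of 1.30 Å for C6-H6 came out 0.05 Å too long. For the bond that forms, the calculation yields H6-O4 measuring 1.00 Å at the path's end and H6-O4 at 1.35 Å in the transition structure. The guess of 1.23 Å for H6-O4 was 0.12 Å too short. The thermal terms come from the uncorrected potential.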